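Student: What separates the barrier of this step in the two kinds of calculation, and what should I allow for on a next step of its kind?

Tutor: Start with the groups at the reacting atoms in `C[CH:7]=[CH2:6].N=[C:2]=[NH:5]>>[H]/N=[C:2]1/[NH:5][CH:7](C)[CH2:6]1`: a methyl group sits on C7, its neighbour C6 is a methylene end, a hydrogen sits on N5, and C2 carries nothing but its two nitrogens.

A carbon-carbon bond forms, a carbon-nitrogen bond forms, a carbon-carbon double bond becomes a single bond and a carbon-nitrogen double bond becomes a single bond: this pattern the step shares with the other members of its class, steps that start from two molecules, all from a public data set, all recomputed alike.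

Of a structure only the changing bonds, and which of them have an atom in common, decide on membership; 10 non-hydrogen atoms is the largest member's size.

One molecule, `[CH2:6]=[CH:7]C`, is propene, with its double bond between C7 and C6. The other, `N=[C:2]=[NH:5]`, is the parent carbodiimide: C2 stands between two nitrogens and is double-bonded to each, and each nitrogen carries one hydrogen. The new bond C6-C2 joins the methylene end to the central carbon. The new bond C7-N5 joins the methyl-bearing carbon to the labelled nitrogen. C7-C6 drops to a single bond, and N5-C2 drops to a single bond. At the saddle point the reacting atoms form a ring of four atoms. New in the product is a ring holding three carbons and one nitrogen, and C2 now bears an imine nitrogen outside that ring.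

Geometries from B3LYP-D3(BJ)/def2-SVP; on them electronic energies in the gas phase, barriers from the separated molecules.

Between B3LYP/def2-SVP and B3LYP-D3(BJ)/def2-SVP this step's barrier moves by -4.6 kcal/mol: from 42.6 kcal/mol to 38.0 kcal/mol.

The class's own record, 85 steps computed alike: a median move of -7.2 kcal/mol, eight of ten from -8.4 kcal/mol to -5.9 kcal/mol: this step lies over the upper end of that span.

The barrier at B3LYP-D3(BJ)/def2-SVP of a next step computed alike is estimated by its barrier at B3LYP/def2-SVP with the class's median added, give or take 1.3 kcal/mol: it held in eight of ten or more of these steps.

Taken as it is, this step's barrier at B3LYP/def2-SVP misses the one at B3LYP-D3(BJ)/def2-SVP by 4.6 kcal/mol; the class's median added gives a sum of 35.4 kcal/mol, 2.6 kcal/mol away: outside the allowance.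

This step belongs to the 85 steps counted.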